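`c1cc(ccc1)-c1ccccc1C#CCCC[C@@H]1[CH:6]CN(CC1)C.C(OC)(=O)[CH:7]=[CH2:2]`

The bonds we have to make and change are C6-C2 and C2-C7 in `c1cc(ccc1)-c1ccccc1C#CCCC[C@@H]1[CH:6]CN(CC1)C.C(OC)(=O)[CH:7]=[CH2:2]>>O=C(OC)[CH:7][CH2:2][C@H:6]1[C@@H](CCCC#Cc2c(-c3ccccc3)cccc2)CCN(C1)C`: C6-C2 forms, and C2-C7 turns into a single bond. As drawn, nothing breaks. The step is an addition of a carbon radical to an alkene that bears an acceptor group.

Let us read the neighbours of these atoms. The substrate is a six-membered ring with one nitrogen, and that nitrogen bears a methyl group. The unpaired electron stands on C6. One neighbour of C6 is a ring methylene bonded to the nitrogen; the other is the ring carbon that carries the carbon chain, which runs to an alkyne and a biphenyl group. In the methyl acrylate, C2 is the methylene end of the alkene, and C7 bears the ester group. In the product, C6 is bonded to C2, and the unpaired electron stands on C7, next to the ester group.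

So we have questions for the board. How close are C6 and C2 in the transition structure? How much has C2-C7 stretched there? How high is the climb, and where does the step end?

Take the geometry. We find a C6-C2 length of 2.32 Å at the transition state, beside C2-C7 measuring 1.35 Å at the transition state. On the reactant side we read a C2-C7 distance of 1.33 Å at the path's reactant end. The product side has C6-C2 at 1.55 Å in the path's last minimum, with C2-C7 at 1.48 Å at the product end of the path.

Now the energies. Behind the coordinates and energies stands a neural network potential named OrbMol v2. We keep to one frame here: energies are gas-phase electronic energy, measured from the complex of the two partners.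

How high is the climb? The computation gives a barrier of 3.3 kcal/mol. And where does the step end? It comes out with a -28.5 kcal/mol reaction energy between the minima at either end. The barrier starts from a single arrangement and conformer of the partners, and a lower one is not ruled out. The potential was built to copy ωB97M-V in def2-TZVPD.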